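The forecaster could see the drawn structures, the list of bonds that change and what was asked, and it could see no number from the calculation. The step as drawn is `c1(n2c(nc(c1)C)nc(n2)SCc1ccc(F)cc1)N([C:5]([O:6][C:1]([CH3:3])(C)C)=[O:4])c1ccc(F)cc1>>n12nc(SCc3ccc(F)cc3)nc1nc(C)cc2N(c1ccc(cc1)F)[C:5]([OH:4])=[O:6].[C:1](C)(=[CH2:3])C`. The drawing shows a loss of isobutene from a tert-butyl carbamate.

Read the reactant like any other structure on a page. The nitrogen carries a fluorophenyl ring, the fused ring system and the carbonyl carbon C5. C5 has O4 as its double-bonded oxygen and O6 as its single-bonded oxygen, and O6 is joined to C1, the central carbon of the tert-butyl group. C3 is one of the three methyl carbons on C1, and H3 is one of the hydrogens on C3. Between the two sides, O4-H3 forms, while O6-C1 and C3-H3 break. In the drawing, C5-O4 becomes a single bond, C5-O6 rises to a double bond, and C1-C3 becomes a double bond.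

The forecaster pictured a cyclic change in which O4 would reach back for H3 as O6-C1 broke. It reasoned that tertiary C1 would stabilise positive charge, so O6-C1 should stretch well ahead of the hydrogen transfer. It expected a polar, ion-pair-like transition state. The forecaster reasoned that the nitrogen substituents would draw the lone pair away from the carbonyl and make the carbamate a better leaving group. The barrier should therefore sit a little below that of ordinary tert-butyl esters. The forecaster judged that charge separation would have no support in the gas phase. It expected the cyclic transition state to freeze a methyl rotor and the carbamate torsion, and it thought the loosening O6-C1 bond would offset much of that. The forecaster reasoned that H3 would sit slightly closer to C3 than to O4. It thought the hydrogen transfer would fall behind the heavy-atom cleavage. The forecaster concluded with one figure for the barrier and one length each for O4-H3 and C3-H3.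

Behind both energies and geometries stands the neural network potential OrbMol v2. The potential was trained to match ωB97M-V/def2-TZVPD. A small network taught on like steps at the potential's target DFT level corrected each electronic energy. Gas-phase free energy (Grimme's treatment of low modes, at 298 K and 1 atm) is meant, counted from the starting minimum.

How high is the step? The calculation arrives at a 32.6 kcal/mol barrier, and the blind forecast of 34.0 kcal/mol for the barrier lay 1.4 kcal/mol too high. The step also carries a reaction energy of 7.8 kcal/mol between the minima at either end, the products lying together as one complex. The barrier comes from one initial conformer.

Now the geometry. The Wiberg bond orders stem from GFN2-xTB. For the carbon-oxygen bond that breaks, the optimised structures have O6-C1 at 1.47 Å at the path's reactant end and O6-C1 measuring 2.31 Å at the saddle point. The same bond shows an O6-C1 bond order of 0.13. Around C5 the saddle point has a C5-O4 bond order of 1.37 and a C5-O6 bond order of 1.51. Between the two carbons of the alkene there is a C1-C3 bond order of 1.38.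

That leaves H3. On the carbon side, the calculation gives C3-H3 of length 1.09 Å at the path's reactant end. The saddle point on this side shows a C3-H3 bond order of 0.56 in the transition state. Beside it stands C3-H3 measuring 1.23 Å at the saddle, and the guess of 1.27 Å for C3-H3 turned out 0.04 Å too long.

On the oxygen side, the saddle point shows an O4-H3 bond order of 0.25. The optimised structure there has an O4-H3 distance of 1.45 Å at the saddle point, and the forecast of 1.36 Å for O4-H3 ended up 0.09 Å too short. The thermal terms stem from the uncorrected potential.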